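`C/[N:4]=[C:3](\C1CC1)[CH-:7][N+:2]#[C:5]c1ccoc1`

How far apart are N4 and C5 at the saddle point of this step? As drawn, the step reads `C/[N:4]=[C:3](\C1CC1)[CH-:7][N+:2]#[C:5]c1ccoc1>>C[n:4]1[c:3](C2CC2)[cH:7][n:2][c:5]1-c1ccoc1`. The step drawn here, read from left to right, is a ring closure of a C-imidoyl nitrile ylide to an imidazole.

On the left side an open chain runs from N4 through C3, C7 and N2 to C5. N4 bears the methyl group, C3 the cyclopropyl ring, C7 a hydrogen and the formal negative charge, N2 the formal positive charge, and C5 the furan ring. The product holds a five-membered ring. One bond is drawn as new: C5-N4 forms. That leaves several things to establish. How much of this bond exists at the saddle point? What has become of C7-C3, C5-N2 and C3-N4 by then? Does charge pass between the two closing atoms on the way in?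

These questions need defined quantities. The bond orders are of Wiberg's kind, in the IAO basis and the charges are IAO charges, at B3LYP-D3(BJ)/def2-SVP.

The calculation locates a saddle point with a single imaginary frequency of 117i cm-1. The optimised structure has C5-N4 measuring 2.59 Å at the transition state, against C5-N4 measuring 1.38 Å at the product end of the path. How much bond is present at that separation? The saddle point shows a C5-N4 bond order of 0.16 at the transition state, and C5-N4 has covered 8% of the way to its product bond order. And the three other bonds? The same structure carries a C7-C3 bond order of 1.13, a C5-N2 bond order of 2.01 and a C3-N4 bond order of 1.70.

Now the charges, each atom taken at both points. The computed values give C5 with a charge of 0.01 e at the reactant end of the path and C5 with a charge of 0.07 e at the transition state. The partner atom has N4 with a charge of -0.34 e at the reactant end of the path and N4 with a charge of -0.33 e at the transition state.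

Where between reactant and product does this structure lie? The saddle point is early.

Two questions remain: how high is the climb, and where does the step end? Unless the sentence names something else, read every energy as free energy (low modes after Grimme, 1 atm) at ωB97M-V/def2-TZVP on geometries from B3LYP-D3(BJ)/def2-SVP in the gas phase and every barrier as measured from the minimum at the reactant end of the path. Reaching the saddle point costs a 1.6 kcal/mol barrier above the minimum at the reactant end of the path, in free energy (low modes after Grimme, 1 atm) at ωB97M-V/def2-TZVP//B3LYP-D3(BJ)/def2-SVP in the gas phase. The step ends at the imidazole with a -64.9 kcal/mol reaction energy between the minima at the two ends of the path, in free energy (low modes after Grimme, 1 atm) at ωB97M-V/def2-TZVP//B3LYP-D3(BJ)/def2-SVP in the gas phase.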